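Here is the step: `CCCCCCCC/C=C/[C@@H]1C[C:5](=[O:7])c2ccccc2N1C.[IrH+:4]<-1<-2<-3<-45(<-[NH:1](C)CC[O:3]5)<-[c]5(C)[c]1([c]4([c-]3(C)[c]52C)C)C>>CCCCCCCC/C=C/[C@@H]1C[C@H:5]([OH:7])c2ccccc2N1C.[Ir+:4]1<-2<-3<-4<-5(<-[c]6([c-]5([c]4(C)[c]2(C)[c]63C)C)C)[O:3]CC[N:1]1C`. You start at the free end of the long alkyl chain and walk inward. The chain reaches a carbon-carbon double bond, and that alkene is bonded to a ring carbon next to a nitrogen carrying a methyl group. This nitrogen belongs to a six-membered ring fused to a benzene ring, and the same ring holds the ketone C5-O7. Now cross to the second partner. What sits on the metal? The ligands of Ir4 at the start include pentamethylcyclopentadienyl and an amino alkoxide. The amino alkoxide forms a five-membered ring through N1 and O3, H4 sits on Ir4, and H1 sits on N1. What does the step do with them? What happens here is a transfer of two hydrogens, one from iridium and one from nitrogen, to a carbonyl group. By the drawing, C5-H4 and O7-H1 form, and Ir4-H4 and N1-H1 break. OrbMol v2 (a neural network potential) produced the geometries and energies. Arrows in the drawing mark ligand atoms that lend electrons to the metal, and arrows from neighbouring carbons stand together for one side-on hold. The whole is neutral, as the charges drawn on the metal and on its ring cancel. At the start and at the end the two drawn molecules form one complex.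

The forecaster had the drawing, the kind of step, the method and a note on the starting form, and no number. The forecaster saw H4 and H1 side by side and pictured one concerted step, in which the ketone stayed off iridium, O7 accepted a hydrogen bond from H1, and C5 then took the hydride. The hydride was thought to run ahead of the proton, with much of the proton's movement still to come. The electron-rich ring on the metal and the oxygen O3 seemed to make the hydride a strong donor, which pulled the barrier down. Against this, the forecaster reasoned that the ring nitrogen pushed electron density through the arene into the carbonyl, making C5 a poor electrophile, and that the aryl conjugation was lost on reduction. With the energy zero at the associated minimum, the forecaster settled on a moderate barrier. Donation from the amido nitrogen and O3 into the vacant metal orbital seemed to repay only part of the broken bonds, which left the step mildly uphill and the saddle point somewhat late.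

Now for the calculation. OrbMol v2 aims to copy ωB97M-V/def2-TZVPD; a small network taught at that level on like steps corrected its electronic energies. The electronic energies contain no zero-point energy, while a hydrogen moves in this step. Gas-phase electronic energy is meant, counted from the starting form. The step needs a climb of 25.0 kcal/mol to the saddle point. The start is one located arrangement of the partners, in one conformer, which need not be the lowest. The forecast of 12.0 kcal/mol for the barrier was 13.0 kcal/mol too low. The step ends 6.6 kcal/mol above its start, which leaves 18.4 kcal/mol for the reverse step. For end minus start the forecast came to 5.0 kcal/mol, 1.6 kcal/mol too low.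

How far has the hydride travelled? Ir4-H4 runs from 1.60 Å before the step to 1.89 Å at the transition state. The guess for Ir4-H4 at the saddle point, 1.75 Å, was 0.14 Å too short. C5-H4 is 1.22 Å at the saddle and 1.10 Å after the step. For C5-H4 in the transition state the forecast was 1.52 Å, 0.30 Å too long. At the transition state the angle Ir4-H4-C5 comes to 152°. And the proton? Before the step N1-H1 is 1.02 Å, at the transition state 1.15 Å. O7-H1 is 0.98 Å after the step. No length is given for O7-H1 at the transition state, where the method is less sure. At the saddle point the hydride lies nearer to carbon than to the metal but still bridges both, and the proton is on the move. What about the ketone? O7-C5 is 1.22 Å before the step, 1.33 Å in the transition structure and 1.43 Å after the step. And the ring on the metal? Ir4-N1 moves from 2.15 Å through 2.10 Å in the transition structure to 1.96 Å, and before the step Ir4-O3 is 2.06 Å, at the saddle point 2.02 Å, after the step 1.97 Å.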